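Start with what hangs on the reacting atoms in `CS[C:2](=[S:6])[O:3][CH2:7][CH2:9]N(C)C(C)=O>>CS[C:2]([SH:6])=[O:3].CC(=O)N(C)[CH:9]=[CH2:7]`: C2 carries a methylsulfanyl group beside its double bond to S6 and its single bond to O3, and C9 carries the amide nitrogen, which also bears a methyl group and an acetyl group. As drawn, from left to right, this step is a Chugaev elimination.

The reactant is a xanthate ester. Its thiocarbonyl carbon C2 is tied through O3 to a two-carbon chain: C7 is the methylene on O3, C9 is the methylene on the amide nitrogen, and C7 and C9 are bonded to each other. H9 is one of the two hydrogens on C9. S6 is the sulfur of the thiocarbonyl group, and it lies three bonds from C7 by way of C2 and O3. The step takes H9 from C9 to S6: H9-C9 breaks and H9-S6 forms, which gives a thiol group at S6. C2-S6 drops to a single bond. C7-O3 breaks as well, and this parts the chain from the thiocarbonyl carbon, leaving two product molecules. O3 stays on C2, and O3-C2 rises to a double bond, which makes C2 a carbonyl carbon still bearing its methylsulfanyl group. C9-C7 rises to a double bond, which puts a vinyl group on the amide nitrogen, with C7 as its terminal methylene. The methyl and acetyl groups on nitrogen keep all their bonds. At the saddle point the reacting atoms form a ring of six atoms: S6, C2, O3, C7, C9 and H9.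

Electronic energies in the gas phase, barriers from the reactant at its lowest located minimum; both levels on geometries from B3LYP-D3(BJ)/def2-SVP. At M06-2X/def2-TZVP this step's barrier is 50.4 kcal/mol, at ωB97M-V/def2-TZVP 48.4 kcal/mol: a move by -2.0 kcal/mol. For that change the class's median is -1.6 kcal/mol over 73 steps computed alike; eight of ten lie between -2.0 kcal/mol and -1.1 kcal/mol; this step lies at the lower edge of that span. In eight of ten or more of these steps the class's median, added to the barrier at M06-2X/def2-TZVP, gave the barrier at ωB97M-V/def2-TZVP to within 0.5 kcal/mol: on a next step of the class computed alike allow for that much. This step's own sum, 48.8 kcal/mol, misses its barrier at ωB97M-V/def2-TZVP by 0.4 kcal/mol: within the allowance; without the median added the miss is 2.0 kcal/mol; this step is one of the 73 steps counted.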